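`C(=O)(c1occc1)Nc1cc(ccc1)C(N(C[CH:7]=[CH2:9])c1c(ccc(C(O)=O)[c:2]1)C)=O`

How high is the barrier between the aryl radical at C2 and the alkene carbon C7 of the allyl group? The reaction as drawn is `C(=O)(c1occc1)Nc1cc(ccc1)C(N(C[CH:7]=[CH2:9])c1c(ccc(C(O)=O)[c:2]1)C)=O>>C(Nc1cc(ccc1)C(N1c2[c:2]([C@@H:7](C1)[CH2:9])c(C(=O)O)ccc2C)=O)(c1occc1)=O`. As drawn, the step is a closure of a five-membered ring by an aryl radical onto an allyl group.

Start with the reactant. C2 is a ring carbon with an open valence and no hydrogen. One of its neighbours carries the carboxylic acid group and the other carries the amide nitrogen, and the next ring carbon along bears a methyl group. The nitrogen holds the allyl group: a methylene, then C7, then C9 at the terminus of the double bond. The nitrogen also bears a carbonyl group joined to a second benzene ring, and that ring carries a furan amide.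

The new bond is C7-C2, and C9-C7 becomes single. In the product, C9 is a methylene carbon with the unpaired electron, attached to C7. The product holds a new five-membered ring containing the nitrogen.

The alkene bond comes first, and the calculation shows C9-C7 of length 1.32 Å at the reactant end. How close are C2 and C7 at the saddle, and how much has the alkene bond stretched there? The optimised structure has C7-C2 of length 2.32 Å at the saddle, with C9-C7 at 1.34 Å in the transition structure. For comparison, the product shows C7-C2 measuring 1.53 Å at the product end, with C9-C7 measuring 1.48 Å in the path's last minimum.

Now the energies: the scale is gas-phase electronic energy, from the path's first minimum. The neural network potential OrbMol v2 supplied the coordinates and energies. So how high is the climb to this transition state? The ring closure comes out with a barrier of 1.5 kcal/mol. And where does the step finish? The calculation places it at a reaction energy of -33.5 kcal/mol, from start to end of the path. The path was traced from one starting conformer. The potential imitates ωB97M-V/def2-TZVPD.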